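`CC[C:6](=[O:5])/[C:3](Br)=[C:8](/C)[O:9][SiH:2](C)C`

A: Start with the left side. The dimethylsilyl group sits on O9, and O9 sits on C8, which also carries a methyl group. C3 in the middle carries the bromine, and C6 carries the ethyl group and the ketone oxygen O5.

B: Show me both sides.

A: `CC[C:6](=[O:5])/[C:3](Br)=[C:8](/C)[O:9][SiH:2](C)C>>CC/[C:6]([O:5][SiH:2](C)C)=[C:3](\Br)[C:8](C)=[O:9]`

B: What has to change?

A: O5-Si2 forms and O9-Si2 breaks. C6-C3 and C8-O9 each rise to a double bond, while O5-C6 and C3-C8 each drop to a single bond.

A: The step drawn here, read from left to right, is a 1,5-shift of a silyl group between the two oxygens of a silyl enol ether of a 1,3-dicarbonyl compound.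

B: What would one expect from the structures alone?

A: The forecaster reasoned that the double bond between C3 and C8 would hold the chain close to planar with O5 near the silicon. It pictured the silicon passing through a pentacoordinate arrangement with both oxygens partly bonded. It reasoned that no charge would be generated and that no bond would break completely before the new one formed. It expected the bromine on C3 to change the barrier only slightly.

B: And the two ends of the step?

A: The forecaster reasoned that the choice lay between an ethyl ketone with a methyl enol ether and a methyl ketone with an ethyl enol ether. It reasoned that an ethyl group on the alkene carbon C6 would stabilise the double bond slightly more than a methyl group on C8. It expected the product to lie marginally lower in energy.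

B: How high is the climb in the calculation?

A: Barriers are counted from the reactant at its lowest located minimum; unless something else is named they are given in electronic energy, in the gas phase, at ωB97M-V/def2-TZVP//B3LYP-D3(BJ)/def2-SVP. The calculation gives a barrier of 6.6 kcal/mol in electronic energy above the reactant at its lowest located minimum at ωB97M-V/def2-TZVP//B3LYP-D3(BJ)/def2-SVP in the gas phase. The blind forecast of 21.0 kcal/mol for the barrier in electronic energy above the reactant at its lowest located minimum at ωB97M-V/def2-TZVP//B3LYP-D3(BJ)/def2-SVP in the gas phase was 14.4 kcal/mol too high.

B: What do other levels give on the same structures?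

A: With the saddle point and the minima on both sides kept as optimised at B3LYP-D3(BJ)/def2-SVP, the barrier in electronic energy above the reactant at its lowest located minimum in the gas phase comes to 6.4 kcal/mol at B3LYP-D3(BJ)/def2-SVP, 7.3 kcal/mol at B3LYP-D3(BJ)/def2-TZVP, 5.7 kcal/mol at PBE0-D3(BJ)/def2-TZVP, 7.4 kcal/mol at ωB97X-D/def2-TZVP and 6.6 kcal/mol at ωB97M-V/def2-TZVP.

B: And the shifts from the level of the geometries?

A: Going from B3LYP-D3(BJ)/def2-SVP to B3LYP-D3(BJ)/def2-TZVP//B3LYP-D3(BJ)/def2-SVP, in electronic energy in the gas phase, moves the barrier, counted from the reactant at its lowest located minimum, by 0.9 kcal/mol, which counts as about the same. Next, going from B3LYP-D3(BJ)/def2-SVP to PBE0-D3(BJ)/def2-TZVP//B3LYP-D3(BJ)/def2-SVP, in electronic energy in the gas phase, moves the barrier, counted from the reactant at its lowest located minimum, by 0.7 kcal/mol, which counts as about the same.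

B: Where does the step lead?

A: The path ends with a reaction energy in electronic energy between the minima at the two ends of the path at ωB97M-V/def2-TZVP//B3LYP-D3(BJ)/def2-SVP in the gas phase that comes to 0.7 kcal/mol. The geometry's own level has a reaction energy in electronic energy between the minima at the two ends of the path at B3LYP-D3(BJ)/def2-SVP in the gas phase that comes to 0.2 kcal/mol. The two sides show a reaction energy in electronic energy between the separate, relaxed molecules of the two sides at ωB97M-V/def2-TZVP//B3LYP-D3(BJ)/def2-SVP in the gas phase that comes to 0.0 kcal/mol. The blind forecast of -0.5 kcal/mol for the reaction energy in electronic energy between the separate, relaxed molecules of the two sides at ωB97M-V/def2-TZVP//B3LYP-D3(BJ)/def2-SVP in the gas phase was 0.5 kcal/mol too low, which counts as a hit.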